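How high is the barrier of this step at rhodium? An answer starts from the drawing and reads it atom by atom before any energy enters.

`[Rh+2:3]<-1<-2<-3<-4(<-[n:6]5c(ccnc5[NH:1]c5ccccc5)-c5[cH:7]c6sc(nc6cc5)NC(=O)C)([O:5]C(C(C)(C)C)=[O:4])<-[c-]5([c]1([c]4([c]3(C)[c]52C)C)C)C>>[Rh+2:3]<-1<-2<-3<-45(<-[n:6]6c(nccc6-c6ccc7c(sc(n7)NC(C)=O)[c:7]56)[NH:1]c5ccccc5)(<-[c]5([c-]4([c]1([c]2([c]53C)C)C)C)C)<-[O:5]=C(C(C)(C)C)[OH:4]`

The step is a carbon-hydrogen cleavage at rhodium in which a bound carboxylate takes the hydrogen. In the drawing Rh3-C7 and H7-O4 form while C7-H7 breaks. Both energies and geometries are those of a neural network potential, OrbMol v2. The ligands on Rh3 at the start include pentamethylcyclopentadienyl and pivalate. The pivalate sits on Rh3 through O5, while O4 stands away from the metal as the carbonyl oxygen and waits for H7. The remaining partner on the metal is the substrate, whose pyrimidine ring holds Rh3 through N6. On the flank of N6, a ring carbon carries an anilino group, and the nitrogen of that group bears H1. On the other flank, a ring carbon links to the benzo ring of a benzothiazole, whose thiazole carbon between sulfur and nitrogen carries an acetamide group. C7 lies on the benzo ring beside the link carbon and beside the carbon that bears sulfur, and it holds H7. Once C7 reaches the metal, Rh3, N6, the pyrimidine carbon, the link carbon and C7 make up a five-membered ring.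

The drawing leaves several matters open. How far does C7 stand from the metal along the step? At the start C7 touches Rh3, although the drawing gives no bond. Rh3-C7 reads 2.21 Å at the saddle, against 2.63 Å in the first minimum and 2.04 Å in the second minimum. How far has H7 travelled at the transition state? C7-H7 moves from 1.09 Å in the first minimum to 1.33 Å in the transition state. H7-O4 runs from 1.31 Å in the transition state to 0.98 Å in the second minimum. The angle C7-H7-O4 is 167° at the saddle point. Does the pivalate stay on Rh3 through O5? Rh3-O5 is 2.07 Å in the first minimum, 2.12 Å in the transition structure and 2.17 Å in the second minimum. What angles does C7 make at the metal? The angle N6-Rh3-C7 runs from 76° at the saddle to 77° in the second minimum. The angle O5-Rh3-C7 measures 100° at the transition state. Does H1 on the anilino nitrogen keep contact with O5? At the saddle point the distance H1···O5 measures 2.0 Å; it is 1.9 Å in the first minimum and 2.3 Å in the second minimum.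

With the shape in hand, the energies follow. OrbMol v2 was fitted to ωB97M-V/def2-TZVPD, and a small network trained at this level on like steps corrected its electronic energies. The whole holds one positive charge overall, and the counterion was left out. Barriers count from the starting minimum, in gas-phase electronic energy. The step passes through a saddle point 11.5 kcal/mol above the start. A single initial conformer underlies the barrier. The barrier is counted from the form with a free carboxylate arm, not from the chelate. Counted from the start, the final form is 3.9 kcal/mol lower. The same profile gives 15.4 kcal/mol for the reverse step. Zero-point energy is missing from the electronic energies, while a hydrogen moves in this step. Only this step of the cycle was computed.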